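Which groups sit at the reacting atoms in `c1ccc([C:4]([CH:3]=[C:10]=[O:7])=[O:1])cc1.C[C:2]#[C:6]C>>C[c:2]1[o:1][c:4](-c2ccccc2)[cH:3][c:10](=[O:7])[c:6]1C`? C4 carries a phenyl ring and is double-bonded to O1. Next to it, C3 bears one hydrogen and is double-bonded to C10, and C10 is double-bonded to O7. C2 and C6 share a triple bond, and each of them carries a methyl group.

Which bonds have to appear? Two bonds must form, O1-C2 and C10-C6, and O7 stays on C10 as the carbonyl oxygen of the new ring. As drawn, from left to right, this step is a [4+2] cycloaddition of an alpha-oxoketene with an alkyne to a 4H-pyran-4-one.

How high should the barrier be from these structures alone? The forecaster reasoned that C10 would be strongly electrophilic and that the alkyne carbons would be only mildly nucleophilic. It reasoned that the two methyl groups should resist the approach a little and that an unactivated alkyne should offer no strong polarization help. The linear ketene should make the approach at C10 easy.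

Where should the step lead? The forecaster reasoned that a cumulated ketene and a triple bond would give way to ordinary double bonds and new sigma bonds. It expected the product ring to gain delocalization through the ring oxygen and the carbonyl. It thought the methyl substituents and some lost conjugation to the phenyl ring should trim the energy released a little.

What does the calculation say about the climb? Throughout, energies are given in electronic energy at ωB97M-V/def2-TZVP//B3LYP-D3(BJ)/def2-SVP in the gas phase, unless something else is named, and a barrier is counted from the separated molecules. The saddle point stands at a barrier in electronic energy above the separated molecules at ωB97M-V/def2-TZVP//B3LYP-D3(BJ)/def2-SVP in the gas phase that comes to 21.0 kcal/mol. The blind forecast of 22.0 kcal/mol for the barrier in electronic energy above the separated molecules at ωB97M-V/def2-TZVP//B3LYP-D3(BJ)/def2-SVP in the gas phase came out 1.0 kcal/mol too high, which counts as a hit.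

From where is the climb counted? A second zero lies at the complex that the partners form on the way in. The same saddle point has a barrier in electronic energy above the complex of the two partners at ωB97M-V/def2-TZVP//B3LYP-D3(BJ)/def2-SVP in the gas phase that comes to 25.0 kcal/mol. Counted from the complex of the two partners the barrier in electronic energy at B3LYP-D3(BJ)/def2-SVP in the gas phase is 5.6 kcal/mol higher than counted from the separated molecules. One caution: in a basis of this size each partner borrows the other's basis functions once the two are close, which lowers the complex and the transition state by a few kcal/mol against the separated molecules (basis-set superposition).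

What does the method alone do to the number? Now the structures stay fixed and only the energy evaluation changes. In the calculation, keeping the structures of the saddle point and of the minima on both sides as B3LYP-D3(BJ)/def2-SVP gave them, the barrier in electronic energy above the separated molecules in the gas phase is 13.5 kcal/mol at B3LYP-D3(BJ)/def2-SVP, 18.2 kcal/mol at M06-2X/6-31G(d), 22.1 kcal/mol at M06-2X/def2-TZVP and 21.0 kcal/mol at ωB97M-V/def2-TZVP. Set against B3LYP-D3(BJ)/def2-SVP, M06-2X/6-31G(d)//B3LYP-D3(BJ)/def2-SVP raises the barrier, counted from the separated molecules, by 4.7 kcal/mol, both in electronic energy in the gas phase. Likewise, set against B3LYP-D3(BJ)/def2-SVP, M06-2X/def2-TZVP//B3LYP-D3(BJ)/def2-SVP raises the barrier, counted from the separated molecules, by 8.6 kcal/mol, both in electronic energy in the gas phase.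

Where does the step end? The path shows a reaction energy in electronic energy between the minima at the two ends of the path at ωB97M-V/def2-TZVP//B3LYP-D3(BJ)/def2-SVP in the gas phase that comes to -51.4 kcal/mol. The same path shows a reaction energy in electronic energy between the minima at the two ends of the path at B3LYP-D3(BJ)/def2-SVP in the gas phase that comes to -55.7 kcal/mol. The calculation adds a reaction energy in electronic energy between the separate, relaxed molecules of the two sides at ωB97M-V/def2-TZVP//B3LYP-D3(BJ)/def2-SVP in the gas phase that comes to -55.4 kcal/mol. The blind forecast of -55.0 kcal/mol for the reaction energy in electronic energy between the separate, relaxed molecules of the two sides at ωB97M-V/def2-TZVP//B3LYP-D3(BJ)/def2-SVP in the gas phase came out 0.4 kcal/mol too high, which counts as a hit.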